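Seeing `Fc1cc(F)cc([CH2:1][OH:8])c1.COC[CH:2]=[O:9]>>Fc1cc(F)cc([CH:1]=[O:8])c1.COC[CH2:2][OH:9]`, the forecaster thought of a metal-free step in which both hydrogens would cross in one move. The step drawn here, read from left to right, is an uncatalysed transfer of two hydrogens from an alcohol to a carbonyl group. Partner A is `[OH:8][CH2:1]c1cc(F)cc(F)c1`, which bears C1, H1, H8 and O8, and partner B is `COC[CH:2]=[O:9]`, which bears C2 and O9. Read the drawing plainly. In partner A, C1 stands on a benzene ring with two fluorine atoms, and it carries H1 and the hydroxyl oxygen O8, which carries H8. In partner B, C2 is the carbonyl carbon, double-bonded to O9, and a methoxy group stands on the carbon next to it. H1 has to leave C1 and end on C2, and H8 has to leave O8 and end on O9. That makes two bonds that form, H1-C2 and H8-O9, and two that break, H1-C1 and O8-H8. C1-O8 rises to a double bond, and C2-O9 drops to a single bond.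

The forecaster reasoned that this move should be demanding. It argued that the hydride would have to cross between two carbons that are not bonded to each other. It expected C2 to bend from flat toward tetrahedral while C1 would flatten. The forecaster thought that no metal or Lewis acid would be there to hold the oxygens and polarise the carbonyl. The forecaster reasoned that the two fluorines would make C1 a poorer hydride giver and would raise the barrier somewhat. It judged that the methoxymethyl group would help the acceptor only mildly. The forecaster concluded that these costs would fix the barrier, and it guessed one firm figure for it.

For the shape of the transition state, the forecaster reasoned that the step would be roughly thermoneutral, with one aldehyde and one alcohol on each side. It concluded that such a step should have a central transition state. It expected the hydride to stand roughly midway between the two carbons, and it guessed a stretched length for H1-C2 from that. The forecaster reasoned that the proton would move more easily than the hydride, so O8-H8 should be only modestly stretched.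

Now the calculation. Unless something else is named, barriers are counted from the complex of the two partners and given in electronic energy, in the gas phase, at B3LYP-D3(BJ)/def2-SVP. Over the whole step it gives a reaction energy of -5.2 kcal/mol in electronic energy between the minima at the two ends of the path at B3LYP-D3(BJ)/def2-SVP in the gas phase. How high is the climb? The climb comes out as a 26.1 kcal/mol barrier in electronic energy above the complex of the two partners at B3LYP-D3(BJ)/def2-SVP in the gas phase. The blind forecast of 36.0 kcal/mol for the barrier in electronic energy above the complex of the two partners at B3LYP-D3(BJ)/def2-SVP in the gas phase turned out 9.9 kcal/mol too high.

Where do the two hydrogens stand at the top of the climb? H1 begins on C1 with H1-C1 at 1.11 Å at the reactant end of the path, and the saddle point has H1-C1 at 1.35 Å at the transition state. Its new bond ends with H1-C2 at 1.11 Å at the product end of the path, and the saddle point has H1-C2 at 1.33 Å at the transition state. The forecast of 1.40 Å for H1-C2 turned out 0.07 Å too long, which counts as a hit. H8 ends on O9 with H8-O9 at 0.97 Å at the product end of the path, and the saddle point has H8-O9 at 1.22 Å at the transition state. On O8 it begins with O8-H8 at 0.98 Å at the reactant end of the path, and the saddle point has O8-H8 at 1.17 Å at the transition state. The forecast of 1.15 Å for O8-H8 turned out 0.02 Å too short, which counts as a hit.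

Next, the separate partners. Partner A brings the HOMO of partner A at -7.0 eV and the LUMO of partner A at -0.8 eV. Partner B brings the HOMO of partner B at -7.2 eV and the LUMO of partner B at -0.9 eV. The gap from the HOMO of partner B to the LUMO of partner A, 6.4 eV, is larger than the gap from the HOMO of partner A to the LUMO of partner B, 6.1 eV.

Then the electrons at the saddle point. The bond orders are of Wiberg's kind, in the IAO basis and the charges are IAO charges. On charge, partner A has given up 0.22 e of charge at the transition state, and partner B has taken up 0.22 e of charge at the transition state. Of the bonds that break, the bond order of H1-C1 at the transition state, 0.45, and that of O8-H8, 0.46, are about the same. Of the bonds that form, the bond order of H1-C2 at the transition state, 0.46, and that of H8-O9, 0.41, are about the same. The two carbon-oxygen bonds stand at a bond order of 1.29 for C1-O8 at the transition state and a bond order of 1.32 for C2-O9. The four forming and breaking bonds have made 48% of their change in bond order on average, and the calculation has a synchronicity of 0.98 at the transition state. As for the look of the saddle point, the blind forecast that the transition state would be central holds: the transition state is central.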